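Take the step `C[N+:2](=[CH2:1])[CH-:8]/[C:6](C)=[C:7](/c1ccccn1)[CH3:9]>>C[N:2]([CH3:1])/[CH:8]=[C:6](/C)[C:7](c1ccccn1)=[CH2:9]`: H9-C9 has to break and H9-C1 has to form. As drawn, from left to right, this step is a [1,6] shift of hydrogen from a methyl group, cis to the dipole on the far carbon of the vinyl group, to the methylene end of a vinyl azomethine ylide, giving an N-methyl-1-aminodiene.

Now look at what sits on those atoms. C9 belongs to a methyl group on C7, and C7 also carries the pyridine ring, joined through the ring carbon next to the ring nitrogen. C1 is the methylene end of the ylide, double-bonded to N2, and N2 bears the positive charge and a methyl group of its own. The negative charge is drawn on C8, and C6, which stands between C8 and C7, holds another methyl group.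

Can you see what else the drawing demands? C7-C6 drops to a single bond, and so does N2-C1. C9-C7 rises to a double bond, and so does C6-C8. In the product, both formal charges are gone, and C1 has become a methyl group on N2.

So what do you want to know? Where is H9 at the saddle point, and how high is that point? You begin with C9 holding the hydrogen: the reactant has H9-C9 measuring 1.12 Å at the reactant end of the path. At the saddle point the calculation finds H9-C1 at 1.49 Å and H9-C9 at 1.29 Å at the transition state.

For the next question, note that the bond orders are of Wiberg's kind, in the IAO basis and the charges are IAO charges, at B3LYP-D3(BJ)/def2-SVP. Which of the two bonds to H9 has come further? The optimised structure has an H9-C1 bond order of 0.37 at the transition state and an H9-C9 bond order of 0.56. Put as progress, H9-C1 stands at 36% of its change in bond order, and H9-C9 stands at 38% of its change in bond order. At the transition state, H9-C9 and H9-C1 are about equally far along.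

Where does that place the saddle point on the path? On average the two forming and breaking bonds stand at 37% of their change in bond order at the transition state, and the saddle point is early.

What about the chain between C9 and C1? There you find a C9-C7 bond order of 1.27 at the transition state and a C6-C8 bond order of 1.44. Beside them stand a C7-C6 bond order of 1.34 and an N2-C1 bond order of 1.23. Along the path the bonds change in one stage.

Does H9 change its charge on the way? You can compare H9 with a charge of 0.12 e at the reactant end of the path with H9 with a charge of 0.13 e at the transition state.

Now, how high is the climb? The level is ωB97M-V/def2-TZVP//B3LYP-D3(BJ)/def2-SVP in the gas phase, the energies are given in electronic energy and a barrier is counted from the minimum at the reactant end of the path, unless something else is named. For this step the calculation gives a barrier of 6.8 kcal/mol above the minimum at the reactant end of the path, in electronic energy at ωB97M-V/def2-TZVP//B3LYP-D3(BJ)/def2-SVP in the gas phase.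

And where does the step end? The path closes with a reaction energy of -25.7 kcal/mol between the minima at the two ends of the path, in electronic energy at ωB97M-V/def2-TZVP//B3LYP-D3(BJ)/def2-SVP in the gas phase.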